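Look at the groups on and next to the reacting atoms in the step on the board today: `O=C1CC[N+:4](=[CH2:6])[N-:7]1.c1coc(C[C:2]#[CH:8])n1>>O=C1CC[N:4]2[CH2:6][C:2](Cc3ncco3)=[CH:8][N:7]12`. The step drawn here, read from left to right, is a 1,3-dipolar cycloaddition of an azomethine imine to an alkyne.

What is the left-hand molecule, `O=C1CC[N+:4](=[CH2:6])[N-:7]1`? It is a five-membered ring of two adjacent nitrogens, a carbonyl carbon and two methylene carbons. N7 carries the formal negative charge and is bonded to the carbonyl carbon and to N4. N4 carries the formal positive charge, is bonded to a ring methylene, and holds a double bond to C6 outside the ring. You can see that C6 is a methylene end with two hydrogens. And the partner, `c1coc(C[C:2]#[CH:8])n1`? It is an alkyne whose terminal carbon, C8, carries one hydrogen. C2 carries a methylene group, and that methylene links to the carbon between the oxygen and the nitrogen of an oxazole ring.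

Now turn to the right-hand side, `O=C1CC[N:4]2[CH2:6][C:2](Cc3ncco3)=[CH:8][N:7]12`. Which bonds are new? C6-C2 forms, and N7-C8 forms. Which bonds are gone? Every link between two atoms on the left is still there on the right, but C6-N4 drops to a single bond and C2-C8 drops to a double bond. What do you get? You get a neutral molecule with two five-membered rings sharing the nitrogen-nitrogen bond, and the new ring runs N4, C6, C2, C8, N7. In that ring, C2 bears the methylene group with the oxazole ring, and C8 bears its hydrogen and is bonded to N7.

The geometries come from B3LYP-D3(BJ)/def2-SVP and stay the same at both levels; all energies are electronic energies in the gas phase; reaction energies are differences between the separate, relaxed molecules of the two sides. For this step the calculation gives a reaction energy of -62.9 kcal/mol at B3LYP-D3(BJ)/def2-SVP and of -53.2 kcal/mol at B3LYP-D3(BJ)/def2-TZVP; the shift is +9.7 kcal/mol. For this class (448 counted steps), the same change of level shifts the reaction energy by +9.2 kcal/mol in the median, by +8.2 kcal/mol to +10.2 kcal/mol in eight of ten; not among those counted, this step lies inside that span. On a further step of the class, the estimate of the reaction energy at B3LYP-D3(BJ)/def2-TZVP is the value at B3LYP-D3(BJ)/def2-SVP plus 9.2 kcal/mol, with a margin of 1.0 kcal/mol, that span's farthest reach from its median; such a margin covers the move from one level to the other and says nothing of the error left at the second. Applied to this step, the rule turns -62.9 kcal/mol into -53.7 kcal/mol (plus 9.2 kcal/mol), where B3LYP-D3(BJ)/def2-TZVP gives -53.2 kcal/mol, a gap of 0.5 kcal/mol, inside the margin; if the 9.2 kcal/mol is left out, the gap comes to 9.7 kcal/mol.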